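How does this cyano-bearing furan join the boron-bound amide, and how high is the barrier for that step?

The ring of six reacting atoms at the saddle point is the place to begin, and it can be traced in the reaction as drawn: `N#C[c:2]1[cH:9][cH:7]o[cH:5]1.N/C(=[O+]\[B-](Cl)(Cl)Cl)[CH:6]=[CH2:3]>>N#C[C:2]1=[CH:9][C@H:7]2O[C@@H:5]1[CH2:3][C@H:6]2/C(N)=[O+]/[B-](Cl)(Cl)Cl`. Walk round that ring and you meet C5, C2, C9 and C7, four carbons of the furan, then C6 and C3, the two alkene carbons of the partner. In the furan, `N#C[c:2]1[cH:9][cH:7]o[cH:5]1`, C2 carries the cyano group, while C9, C7 and C5 each carry a hydrogen, and the ring oxygen links C5 to C7. In the partner, `[CH2:3]=[CH:6]/C(N)=[O+]/[B-](Cl)(Cl)Cl`, C3 is the methylene end of the alkene and C6 is bonded to the amide carbon, whose oxygen holds a boron with three chlorines. As drawn, that oxygen carries a formal plus charge and the boron a formal minus charge.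

Now read the product, `N#C[C:2]1=[CH:9][C@H:7]2O[C@@H:5]1[CH2:3][C@H:6]2/C(N)=[O+]/[B-](Cl)(Cl)Cl`, against those two structures. C7 is bonded to C6 and C5 to C3, so two new carbon-carbon bonds form, each joining an end of the furan's carbon chain to an end of the alkene. C6-C3 drops to a single bond. In the furan ring, C2-C5 and C7-C9 each drop to a single bond and C9-C2 rises to a double bond, so the product keeps one carbon-carbon double bond, and it stands at the carbon with the cyano group. The oxygen stays bonded to C5 and C7 and now bridges them. C5, C7 and C6 are stereocentres in the product. No hydrogen moves, and the cyano group and the boron-bound amide stand unchanged on C2 and C6. The transition state of this step is endo, with the amide carbonyl group s-cis to the reacting C6-C3 double bond and with boron anti.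

Each number in a solvent rests on single points at the gas-phase geometries, in electronic energy at B3LYP-D3(BJ)/def2-SVP, and is set against the gas phase; the barrier is counted from the complex of the two partners; up to 0.5 kcal/mol counts as about the same. The calculation finds for this step a barrier of 17.1 kcal/mol in the gas phase. The conductor-like model lowers the barrier by 1.4 kcal/mol in acetonitrile and lowers it by 0.6 kcal/mol in toluene. SMD lowers the barrier by 2.0 kcal/mol in acetonitrile and lowers it by 1.1 kcal/mol in toluene. For acetonitrile SMD leaves the barrier 0.6 kcal/mol below the conductor-like model's, the larger of the two gaps between the models. Charges are IAO charges.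

The labelled atoms are C2, C5, C7 and C9 of the furan ring and C3 and C6 of the alkene; at them C7-C6 and C5-C3 form, C9-C2 rises to a double bond, and C7-C9, C2-C5 and C6-C3 each drop to a single bond. Signs aside, the labelled atoms bear 0.11 e more charge at the transition state than at the reactant end of the path. In every 100 steps computed alike whose labelled atoms bear over 0.10 e more charge, signs aside, at the transition state, acetonitrile in the conductor-like model lowers the barrier in 73, raises it in 7 and leaves it about the same in 20: this step belongs to the 73 with the lower barrier; in SMD acetonitrile lowers this step's barrier.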